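Which bonds change in the step `CC(=O)[N-:7][N+:4](C)=[CH2:3].COC(OC)[C:6]#[CH:9]>>COC(OC)[C:6]1=[CH:9][CH2:3][N:4](C)[N:7]1C(C)=O`, and what barrier does it have? In `[CH2:3]=[N+:4](C)[N-:7]C(C)=O`, C3 is a methylene end, doubly bonded to N4, and N4 carries a methyl group and the positive formal charge. N7, bonded to N4, carries an acetyl group and the negative formal charge. In `[CH:9]#[C:6]C(OC)OC`, C9 is the terminal carbon and bears one hydrogen, while C6 bears a dimethoxymethyl group.

As drawn, from left to right, this step is a 1,3-dipolar cycloaddition of an azomethine imine to an alkyne.

Two bonds form: C3-C9 joins the methylene end to the terminal carbon, and N7-C6 joins the acetyl-bearing nitrogen to the carbon with the dimethoxymethyl group. C3-N4 drops to a single bond, and C9-C6 drops from a triple to a double bond. The product `COC(OC)C1=CCN(C)N1C(C)=O` has a new five-membered ring, and neither of its nitrogens carries a formal charge.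

Barriers from the separated molecules, in electronic energy, in the gas phase, on geometries optimised at B3LYP-D3(BJ)/def2-SVP. From M06-2X/def2-TZVP to ωB97M-V/def2-TZVP this step's barrier goes from 11.9 kcal/mol to 11.3 kcal/mol: by -0.6 kcal/mol. The 392 steps of its class computed alike show -1.1 kcal/mol in the median for that change, eight of ten between -1.6 kcal/mol and -0.5 kcal/mol: this step lies inside that span. What to allow for on a next step of this class computed alike: 0.6 kcal/mol around the barrier at M06-2X/def2-TZVP with the class's median added, as in eight of ten or more of these steps. If nothing is added, this step's barrier at M06-2X/def2-TZVP is 0.6 kcal/mol off the one at ωB97M-V/def2-TZVP; the sum comes to 10.8 kcal/mol with the median, 0.5 kcal/mol away: within the allowance. The 392 steps counted do not include this step.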